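`O=c1o[cH:4][c:1](-c2ccccc2)[cH:6][cH:2]1.CO[C:9]#[CH:8]>>CO[C:9]1=[CH:8][C@@H:2]2C(=O)O[C@H:4]1[C:1](c1ccccc1)=[CH:6]2`

`O=c1o[cH:4][c:1](-c2ccccc2)[cH:6][cH:2]1.FC(F)(F)[C:9]#[CH:8]>>O=C1O[C@@H:4]2[C:1](c3ccccc3)=[CH:6][C@H:2]1[CH:8]=[C:9]2C(F)(F)F`

One class holds both reactions shown: taken from left to right as drawn, either one is a Diels-Alder reaction of a 2-pyrone with an alkyne.

One group separates the two drawings: C9 of the alkyne carries a methoxy group in the methoxy member and a trifluoromethyl group in the trifluoromethyl member. The left-hand side of each reaction has two molecules. One is the same pyrone, a six-membered ring of the ring oxygen, the carbonyl carbon, C2, C6, C1 and C4, with a phenyl group on C1. The other is a terminal alkyne with hydrogen on C8 and the changed group on C9. The right-hand side has one molecule, a bicyclic lactone. In both members two bonds form, C2-C8 and C4-C9, and no bond breaks as drawn. The new bonds close a six-membered carbon ring through C2, C6, C1, C4, C9 and C8, and the carbonyl carbon and the ring oxygen now bridge C2 and C4. C1-C4 and C2-C6 drop to single bonds, and C6-C1 rises to a double bond. C8-C9 drops from a triple bond to a double bond. The changed group sits directly on C9 on both sides, so it stands on an atom whose bonds change. On the right-hand side, that atom is one end of the new C4-C9 bond. The group is also next to C8, one end of the new C2-C8 bond.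

Only the kind of energy changes; level and medium stay B3LYP-D3(BJ)/def2-SVP and the gas phase; the same structures, optimised at B3LYP-D3(BJ)/def2-SVP, are used for both kinds of energy, and the harmonic frequencies come from that level; reaction energies are ranked with their signs, the more negative being the lower, and not ranked at 1.0 kcal/mol or less apart; a reaction energy is, for both members, the difference between the separate, relaxed molecules of the two sides, left-hand side subtracted from right-hand side; free energy is meant at 298.15 K, with each molecule as an ideal gas at 1 atm; where two molecules become one, the free motion of two is traded for vibration in one, and the entropy so lost puts the reaction energy in free energy above the electronic one.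

The methoxy member has a reaction energy of -49.0 kcal/mol in electronic energy, the trifluoromethyl member one of -46.6 kcal/mol, so that the methoxy member lies 2.4 kcal/mol lower.

Taken in free energy, the reaction energy is -30.6 kcal/mol in the methoxy member's case and -29.3 kcal/mol in the trifluoromethyl member's: the methoxy member is lower in reaction energy by 1.3 kcal/mol.

The difference, the trifluoromethyl member's reaction energy less the methoxy member's, is itself a reaction energy: that of a formal exchange, the trifluoromethyl member's reaction run forwards and the methoxy member's run backwards.

The methoxy member's reaction energy shifts by +18.4 kcal/mol between electronic energy and free energy; the trifluoromethyl member's shifts by +17.3 kcal/mol; with its sign, the difference is +2.4 kcal/mol before and +1.3 kcal/mol after the change, 1.1 kcal/mol apart.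

For this class the count runs over 533 pairs, which draw on 315 reactions: by size, reaction energies shift by 17.9 kcal/mol in the median and differences change by 0.6 kcal/mol; eight in ten differences change by no more than 1.9 kcal/mol; ranking is possible in electronic energy for 414 pairs: in free energy the ranking comes out the same in 359, opposite in 2, too close to call in 53; this pair was itself counted.

Given a further pair from this class, the difference in electronic energy is kept as the estimate in free energy, with 1.9 kcal/mol either way covering eight cases out of ten; in 359 of the 414 ranked pairs the lower member stays the same; the 0.6 kcal/mol of a difference compares with 17.9 kcal/mol for a reaction energy on its own: at least double; whether the harmonic treatment is right in itself, these counts do not say.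

In this pair the difference changes by 1.1 kcal/mol, within the rule's 1.9 kcal/mol; in electronic energy as in free energy, the lower reaction energy belongs to the methoxy member.

How often such an estimate holds was counted on some computed cases of the class; for further cases it may hold less often.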